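`NC(=O)[CH2:1]/[CH:5]=[CH:6]\[CH:3]=[CH:7]/[CH:9]=[CH2:10]>>NC(=O)/[CH:1]=[CH:5]/[CH:6]=[CH:3]\[CH:7]=[CH:9]/[CH3:10]`

`c1ccc(C[CH2:1]/[CH:5]=[CH:6]\[CH:3]=[CH:7]/[CH:9]=[CH2:10])cc1>>c1ccc(C/[CH:1]=[CH:5]/[CH:6]=[CH:3]\[CH:7]=[CH:9]/[CH3:10])cc1`

As drawn, from left to right, either reaction is a [1,7]-sigmatropic hydrogen shift.

The single change between the two structures is the group on C1: a carbamoyl group in the carbamoyl member, a benzyl group in the benzyl member. In the carbamoyl member this group joins C1 through its carbonyl carbon, which also bears oxygen and an amino group; in the benzyl member it joins C1 through a methylene carbon that bears a phenyl ring. Each reactant is an open chain of seven carbon atoms: C1, C5, C6, C3, C7, C9 and C10. C1 is a saturated carbon that bears H1 and the varied group, and the three double bonds C5-C6, C3-C7 and C9-C10 run from it to a methylene end at C10. In both reactions H1 moves from C1 to C10: H1-C1 breaks and H1-C10 forms. The varied group sits directly on C1, an atom that loses a bond. Along the chain, C1-C5, C6-C3 and C7-C9 each rises to a double bond, while C5-C6, C3-C7 and C9-C10 each drops to a single bond. Each product is an open-chain triene with a methyl group at C10 and with the carbamoyl or the benzyl group on C1, now a double-bonded carbon.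

At 1.0 kcal/mol or less a gap counts as too close to call; no structure is optimised anew for either level: the geometries are those of B3LYP-D3(BJ)/def2-SVP; the kind of energy and the medium stay the same throughout: electronic energy, in the gas phase; either member's barrier starts from the reactant at its lowest located minimum.

At B3LYP/def2-SVP, the carbamoyl member has a barrier of 20.9 kcal/mol and the benzyl member one of 21.8 kcal/mol; the gap, 0.9 kcal/mol, is too close to call.

For the carbamoyl member the barrier at B3LYP-D3(BJ)/def2-SVP is 18.9 kcal/mol, for the benzyl member it is 22.3 kcal/mol: the carbamoyl member has the lower barrier, by 3.4 kcal/mol.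

The barriers move by -2.0 kcal/mol for the carbamoyl member and by +0.5 kcal/mol for the benzyl member between B3LYP/def2-SVP and B3LYP-D3(BJ)/def2-SVP; the benzyl member's barrier less the carbamoyl member's makes a gap of +0.9 kcal/mol before the change and of +3.4 kcal/mol after, a move of 2.5 kcal/mol.

Taking the counted pairs of the class together, 164 pairs of 66 reactions, a single barrier moves by a median of 2.3 kcal/mol, the gap of a pair by a median of 0.3 kcal/mol, signs left aside; eight of ten gaps stay within 0.5 kcal/mol; the order that is called at B3LYP/def2-SVP, in 94 pairs, stands at B3LYP-D3(BJ)/def2-SVP in 88, is turned round in 1 and is too close to call in 5; this pair is among those counted.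

As for a further pair of this class, what the gap is at B3LYP/def2-SVP serves as the estimate at B3LYP-D3(BJ)/def2-SVP, and eight of ten stay within 0.5 kcal/mol of that; a barrier by itself moves by 2.3 kcal/mol in the median, at least twice as far as a gap (0.3 kcal/mol); these numbers are on the change of level alone, not on how true either level is.

With 2.5 kcal/mol, the move of this pair's gap lies beyond the allowance of 0.5 kcal/mol; the order of the two is too close to call at B3LYP/def2-SVP and called at B3LYP-D3(BJ)/def2-SVP, with the carbamoyl member the lower.

How often such an estimate holds was counted on some computed cases of the class; for further cases it may hold less often.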